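Here is the reaction as drawn, and you can start with the groups on its reacting atoms: `CC(=O)[N-:8][N+:9](C)=[CH2:1].C[C:5](C#N)=[CH2:2]>>CC(=O)[N:8]1[N:9](C)[CH2:1][C@@:5](C)(C#N)[CH2:2]1`. N8 carries an acetyl group, N9 carries a methyl group, and C5 carries a methyl group and a cyano group. As drawn, from left to right, this step is a 1,3-dipolar cycloaddition of an azomethine imine to an alkene.

What is the azomethine imine, atom by atom? It is `[CH2:1]=[N+:9](C)[N-:8]C(C)=O`, an open chain running through C1, N9 and N8, with a formal positive charge on N9 and a formal negative charge on N8; C1 is a methylene end, joined to N9 by a double bond. And its partner? That is `[CH2:2]=[C:5](C)C#N`, an alkene whose C5 is joined by a double bond to C2, a second methylene end. What do you get on the right? The product `CC(=O)N1C[C@](C)(C#N)CN1C` is a neutral molecule with one ring of five atoms, two of them adjacent nitrogens.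

Now read the bonds. You need two new ones: C1-C5 forms, and N8-C2 forms. No bond breaks as drawn: C1-N9 drops to a single bond, and C5-C2 drops to a single bond. Which formal charges remain? None: N8 and N9 carry no charge in the product. And C5? It has four bonds to carbon, and the drawing fixes its configuration as a stereocentre.

Electronic energies in the gas phase are used throughout; both levels are run on one set of geometries, from B3LYP-D3(BJ)/def2-SVP; a reaction energy is the difference between the separate, relaxed molecules of the two sides. From B3LYP-D3(BJ)/def2-SVP to ωB97M-V/def2-TZVP this step's reaction energy goes from -43.8 kcal/mol to -46.9 kcal/mol: the reaction energy shifts by -3.1 kcal/mol. Among the 238 steps counted for this class, the median shift is -1.9 kcal/mol, with eight of ten between -2.9 kcal/mol and -0.7 kcal/mol; this step is among those counted and lies under that span. Given a further step of the class, take 1.9 kcal/mol off its reaction energy at B3LYP-D3(BJ)/def2-SVP to estimate the one at ωB97M-V/def2-TZVP, with a margin of 1.2 kcal/mol, that span's farthest reach from its median; that margin is on the change of level alone. For this step the rule yields -43.8 kcal/mol less 1.9 kcal/mol, that is -45.7 kcal/mol; the value computed at ωB97M-V/def2-TZVP is -46.9 kcal/mol; the difference, 1.2 kcal/mol, is inside the margin; a step beyond the span's end nearer the median can still lie inside the margin, which is the span's longer side.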